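A: Start from the reactant, `[CH:4]#[C:5][C@@H:6](C)[O:9][CH:1]=[O:3]`. C6 carries a methyl group, the alkyne carbon C5 and the ester oxygen O9. C5 is triply bonded to the terminal carbon C4, which bears one hydrogen.

B: And the formate part?

A: O9 is bonded to the formyl carbon C1, and C1 is doubly bonded to O3. In the product, `C[CH:6]=[C:5]=[CH:4][O:3][CH:1]=[O:9]`, the formate is attached through O3 at C4. With labels the whole change is `C[C@H:6]([C:5]#[CH:4])[O:9][CH:1]=[O:3]>>C[CH:6]=[C:5]=[CH:4][O:3][CH:1]=[O:9]`.

B: Then which bonds have to change?

A: O3-C4 forms and C6-O9 breaks. C5-C4 drops to a double bond, and C6-C5 rises to a double bond, which leaves an allene across C6, C5 and C4. Within the formate, O9-C1 rises to a double bond and C1-O3 drops to a single bond.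

B: Count the atoms involved.

A: C1, O3, C4, C5, C6 and O9. At the saddle point the reacting atoms form a ring of six atoms.

B: How high is the climb to that saddle point, and at which level were the structures found?

A: The convention comes before any number: energies are given in electronic energy at B3LYP-D3(BJ)/def2-SVP in the gas phase, unless something else is named, and a barrier is counted from the minimum at the reactant end of the path.

B: And the barrier there?

A: The calculation gives a 37.2 kcal/mol barrier in electronic energy above the minimum at the reactant end of the path at B3LYP-D3(BJ)/def2-SVP in the gas phase.

B: What lies at the product end of the path?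

A: There the calculation gives a reaction energy in electronic energy between the minima at the two ends of the path at B3LYP-D3(BJ)/def2-SVP in the gas phase that comes to -5.0 kcal/mol.

B: Which level comes next, and what does it give for the barrier?

A: The calculation then gives a 37.4 kcal/mol barrier in electronic energy above the minimum at the reactant end of the path at B3LYP/def2-SVP//B3LYP-D3(BJ)/def2-SVP in the gas phase.

B: Stated as a shift?

A: By the calculation, at B3LYP-D3(BJ)/def2-SVP, in electronic energy, the D3(BJ) dispersion term moves the barrier, counted from the minimum at the reactant end of the path, by 0.2 kcal/mol, which counts as about the same.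

B: How far does the number move at the next level?

A: The single points there give a 44.3 kcal/mol barrier in electronic energy above the minimum at the reactant end of the path at M06-2X/def2-TZVP//B3LYP-D3(BJ)/def2-SVP in the gas phase.

B: Against the geometry's own level?

A: By the calculation, set against B3LYP-D3(BJ)/def2-SVP, M06-2X/def2-TZVP//B3LYP-D3(BJ)/def2-SVP raises the barrier, counted from the minimum at the reactant end of the path, by 7.1 kcal/mol, both in electronic energy in the gas phase.

B: And its reaction energy?

A: The calculation gives a reaction energy in electronic energy between the minima at the two ends of the path at M06-2X/def2-TZVP//B3LYP-D3(BJ)/def2-SVP in the gas phase that comes to -0.7 kcal/mol.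

B: One level is left. What does it give for the barrier?

A: The calculation gives a 40.5 kcal/mol barrier in electronic energy above the minimum at the reactant end of the path at ωB97M-V/def2-TZVP//B3LYP-D3(BJ)/def2-SVP in the gas phase.

B: And the shift?

A: By the calculation, set against B3LYP-D3(BJ)/def2-SVP, ωB97M-V/def2-TZVP//B3LYP-D3(BJ)/def2-SVP raises the barrier, counted from the minimum at the reactant end of the path, by 3.3 kcal/mol, both in electronic energy in the gas phase.

B: The reaction energy, to finish?

A: The calculation gives a reaction energy in electronic energy between the minima at the two ends of the path at ωB97M-V/def2-TZVP//B3LYP-D3(BJ)/def2-SVP in the gas phase that comes to -0.9 kcal/mol.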